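Which of all these numbers is the barrier of this step?

Let us begin with the structures as drawn: `Br[c:8]1o[cH:6][cH:1][cH:2]1.FC(F)C[CH:7]=[O:9]>>FC(F)C[C@@H:7]1[C@@:8]2(Br)O[C@H:6]([CH:1]=[CH:2]2)[O:9]1`. Bromine sits on C8, next to the ring oxygen, and C6 on the other side of that oxygen carries hydrogen. The aldehyde carbon C7 carries a chain that ends in two fluorines, and O9 is its carbonyl oxygen. Two bonds form, C8-C7 and C6-O9. C7-O9 drops to a single bond, C8-C2 and C1-C6 drop to single bonds, and C2-C1 rises to a double bond. As drawn, from left to right, this step is a hetero-Diels-Alder reaction of a diene with a heterodienophile.

The forecaster reasoned that the furan ring must give up its ring stabilization. It thought the carbonyl a poor partner with weak activation from the chain. The forecaster expected a slow step for both reasons. The forecaster reasoned that two new sigma bonds would replace the carbonyl pi bond and the ring stabilization. It expected a reaction only slightly downhill in electronic energy.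

Now to the calculation, where energies are given in electronic energy at ωB97M-V/def2-TZVP//B3LYP-D3(BJ)/def2-SVP in the gas phase and a barrier is counted from the separated molecules, unless something else is named. The saddle point has a barrier that comes to 22.7 kcal/mol in electronic energy above the separated molecules at ωB97M-V/def2-TZVP//B3LYP-D3(BJ)/def2-SVP in the gas phase. The blind forecast of 30.0 kcal/mol for the barrier in electronic energy above the separated molecules at ωB97M-V/def2-TZVP//B3LYP-D3(BJ)/def2-SVP in the gas phase proved 7.3 kcal/mol too high.

That is one answer to your question, and the kind of energy can be varied. Zero-point energy is the vibrational energy that a molecule keeps even at absolute zero. With that term included, the saddle point has a barrier that comes to 24.5 kcal/mol in electronic energy with zero-point energy above the separated molecules at ωB97M-V/def2-TZVP//B3LYP-D3(BJ)/def2-SVP in the gas phase. Enthalpy comes next, with a barrier that comes to 23.7 kcal/mol in enthalpy above the separated molecules at ωB97M-V/def2-TZVP//B3LYP-D3(BJ)/def2-SVP in the gas phase. In free energy the saddle point has a barrier that comes to 38.3 kcal/mol in free energy (harmonic, 1 atm) above the separated molecules at ωB97M-V/def2-TZVP//B3LYP-D3(BJ)/def2-SVP in the gas phase. The barrier, counted from the separated molecules, rises by 15.6 kcal/mol when free energy (harmonic, 1 atm) takes the place of electronic energy at B3LYP-D3(BJ)/def2-SVP in the gas phase. With the low modes treated after Grimme, there is a barrier that comes to 38.9 kcal/mol in free energy (low modes after Grimme, 1 atm) above the separated molecules at ωB97M-V/def2-TZVP//B3LYP-D3(BJ)/def2-SVP in the gas phase. Changing the standard state, the harmonic treatment has a barrier that comes to 36.5 kcal/mol in free energy (harmonic, 1 M) above the separated molecules at ωB97M-V/def2-TZVP//B3LYP-D3(BJ)/def2-SVP in the gas phase. The Grimme treatment at that standard state has a barrier that comes to 37.0 kcal/mol in free energy (low modes after Grimme, 1 M) above the separated molecules at ωB97M-V/def2-TZVP//B3LYP-D3(BJ)/def2-SVP in the gas phase.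

Every barrier so far counts from the separated molecules. The other starting point is the complex of the two partners. From that complex the saddle point has a barrier that comes to 28.1 kcal/mol in electronic energy above the complex of the two partners at ωB97M-V/def2-TZVP//B3LYP-D3(BJ)/def2-SVP in the gas phase. With low modes after Grimme, the same complex yields a barrier that comes to 31.1 kcal/mol in free energy (low modes after Grimme, 1 atm) above the complex of the two partners at ωB97M-V/def2-TZVP//B3LYP-D3(BJ)/def2-SVP in the gas phase. Counted from the complex of the two partners the barrier in electronic energy at B3LYP-D3(BJ)/def2-SVP in the gas phase is 7.8 kcal/mol higher than counted from the separated molecules. The depth of the complex is no sharp number here: in a double-zeta basis close partners borrow each other's basis functions, and that lowers both the complex and the transition state by a few kcal/mol against the separated molecules.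

Where the step leads is the bridged product `FC(F)C[C@H]1O[C@H]2C=C[C@]1(Br)O2`. The overall step has a -2.9 kcal/mol reaction energy in electronic energy between the separate, relaxed molecules of the two sides at ωB97M-V/def2-TZVP//B3LYP-D3(BJ)/def2-SVP in the gas phase. The blind forecast of -4.0 kcal/mol for the reaction energy in electronic energy between the separate, relaxed molecules of the two sides at ωB97M-V/def2-TZVP//B3LYP-D3(BJ)/def2-SVP in the gas phase proved 1.1 kcal/mol too low, which counts as a hit. The path has a 4.7 kcal/mol reaction energy in electronic energy between the minima at the two ends of the path at ωB97M-V/def2-TZVP//B3LYP-D3(BJ)/def2-SVP in the gas phase. The same path also has a 10.8 kcal/mol reaction energy in electronic energy between the minima at the two ends of the path at B3LYP-D3(BJ)/def2-SVP in the gas phase.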